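Notes to self on what "the barrier" means for this cycloaddition. Start with the drawings. The dipole `N#C[C:7]#[N+:9][O-:4]` has a cyano group on C7, and C7 is joined through N9 to the terminal oxygen O4, which carries the formal negative charge. The alkene `C[C:5](C)=[CH:2]C#N` has two methyl groups on C5 and a cyano group plus one hydrogen on C2. In the product `C[C:5]1(C)[C:7](C#N)=[N:9][O:4][C@H:2]1C#N` the bond C7-C5 forms and the bond O4-C2 forms. The ring that results holds C5, C7, N9, O4 and C2. C5 ends up with four carbon neighbours, and C2 sits next to the ring oxygen with its cyano group still attached.

Before any number, the view from the structures alone. The forecaster reasoned that a cyano group on each partner should give a mediocre electronic match. It thought that bringing C7 up to a carbon bearing two methyl groups would be the main cost. Bending the linear dipole and cutting the alkene off from its cyano group would add to it, so the forecaster expected a barrier in the upper part of the usual range for this kind of addition. For the reaction energy the forecaster argued that trading pi bonds for two sigma bonds should release a lot of energy, and that the quaternary centre would cost the ring next to nothing.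

Convention for what comes next: energies are given in electronic energy at ωB97M-V/def2-TZVP//B3LYP-D3(BJ)/def2-SVP in the gas phase, unless something else is named, and a barrier is counted from the separated molecules. With that zero the saddle point stands at a 17.4 kcal/mol barrier in electronic energy above the separated molecules at ωB97M-V/def2-TZVP//B3LYP-D3(BJ)/def2-SVP in the gas phase. On the height of the climb, the blind forecast of 15.0 kcal/mol for the barrier in electronic energy above the separated molecules at ωB97M-V/def2-TZVP//B3LYP-D3(BJ)/def2-SVP in the gas phase came out 2.4 kcal/mol too low. The product side comes out as a -42.1 kcal/mol reaction energy in electronic energy between the separate, relaxed molecules of the two sides at ωB97M-V/def2-TZVP//B3LYP-D3(BJ)/def2-SVP in the gas phase. The blind forecast of -45.0 kcal/mol for the reaction energy in electronic energy between the separate, relaxed molecules of the two sides at ωB97M-V/def2-TZVP//B3LYP-D3(BJ)/def2-SVP in the gas phase came out 2.9 kcal/mol too low.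

Now the starting point of the count. The two partners form a complex on the way in, and taking that as zero gives a 21.9 kcal/mol barrier in electronic energy above the complex of the two partners at ωB97M-V/def2-TZVP//B3LYP-D3(BJ)/def2-SVP in the gas phase. At the geometry's own level, counted from the complex of the two partners the barrier in electronic energy at B3LYP-D3(BJ)/def2-SVP in the gas phase is 6.0 kcal/mol higher than counted from the separated molecules. Keep basis-set superposition in mind: with a double-zeta basis, partners that sit close use each other's basis functions, so the complex and the saddle point both come out a few kcal/mol too low relative to the separated molecules.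

Next the level of theory, same geometries throughout: keeping the structures of the saddle point and of the minima on both sides as B3LYP-D3(BJ)/def2-SVP gave them, the barrier in electronic energy above the separated molecules in the gas phase is 13.5 kcal/mol at B3LYP-D3(BJ)/def2-SVP, 20.9 kcal/mol at M06-2X/def2-TZVP, 15.7 kcal/mol at PBE0-D3(BJ)/def2-TZVP, 17.4 kcal/mol at ωB97X-D/def2-SVP and 17.4 kcal/mol at ωB97M-V/def2-TZVP. As shifts against the geometry's own level, in electronic energy in the gas phase, the change from B3LYP-D3(BJ)/def2-SVP to PBE0-D3(BJ)/def2-TZVP//B3LYP-D3(BJ)/def2-SVP raises the barrier, counted from the separated molecules, by 2.1 kcal/mol. In electronic energy in the gas phase, the change from B3LYP-D3(BJ)/def2-SVP to ωB97X-D/def2-SVP//B3LYP-D3(BJ)/def2-SVP raises the barrier, counted from the separated molecules, by 3.8 kcal/mol. And for the remaining functional, in electronic energy in the gas phase, the change from B3LYP-D3(BJ)/def2-SVP to M06-2X/def2-TZVP//B3LYP-D3(BJ)/def2-SVP raises the barrier, counted from the separated molecules, by 7.3 kcal/mol.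

Finally the medium. For toluene, going from the gas phase to a conductor-like polarizable continuum model of toluene at B3LYP-D3(BJ)/def2-SVP, in electronic energy, moves the barrier, counted from the separated molecules, by 0.6 kcal/mol, which counts as about the same, while going from the gas phase to the SMD (solvation model based on density) continuum model of toluene at B3LYP-D3(BJ)/def2-SVP, in electronic energy, raises the barrier, counted from the separated molecules, by 2.0 kcal/mol. For acetonitrile, going from the gas phase to a conductor-like polarizable continuum model of acetonitrile at B3LYP-D3(BJ)/def2-SVP, in electronic energy, raises the barrier, counted from the separated molecules, by 1.2 kcal/mol, and going from the gas phase to the SMD (solvation model based on density) continuum model of acetonitrile at B3LYP-D3(BJ)/def2-SVP, in electronic energy, raises the barrier, counted from the separated molecules, by 1.3 kcal/mol.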